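Which of these two molecules pays the price for the new ring? I start from the drawing: `CC(=O)[C:8]#[N+:9][O-:4].C1COC([C:3]#[N:7])O1>>CC(=O)[c:8]1[n:9][o:4][c:3](C2OCCO2)[n:7]1`. As drawn, from left to right, this step is a 1,3-dipolar cycloaddition of a nitrile oxide to a nitrile. Partner A is `CC(=O)[C:8]#[N+:9][O-:4]`, which bears O4, C8 and N9, and partner B is `[N:7]#[C:3]C1OCCO1`, which bears C3 and N7. I take stock of the atoms. In partner A, C8 carries the acetyl group and sits triply bonded to N9, and N9 holds O4. In partner B, C3 carries the dioxolane ring, a ring of five atoms with two oxygens, and sits triply bonded to N7. Two bonds must form: C8-N7 and O4-C3. In the product, C8, N9, O4, C3 and N7 make one new ring of five atoms.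

That settles the drawing. What is open? Do the bonds change in one stage, or does an intermediate stand between the ends? Along the path the bonds change in one stage. How close have the reacting atoms come at the saddle point? The optimised structure has 2.03 Å for C8-N7 and 2.23 Å for O4-C3 at the transition state, and it carries a single imaginary frequency of 379i cm-1.

Next question: how far has each bond come? The charges are IAO charges and the bond orders are of Wiberg's kind, in the IAO basis, at B3LYP-D3(BJ)/def2-SVP. The forming bonds carry a bond order of 0.32 for C8-N7 at the transition state and a bond order of 0.21 for O4-C3. The two drawn triple bonds carry a bond order of 2.05 for C8-N9 and a bond order of 2.61 for N7-C3. On average the two forming bonds stand at 22% of their change in bond order. The saddle point is early.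

Which partner gives electrons? I look at the frontier orbitals: the gap from the HOMO of partner B to the LUMO of partner A at B3LYP-D3(BJ)/def2-SVP, 5.8 eV, is smaller than the gap from the HOMO of partner A to the LUMO of partner B at B3LYP-D3(BJ)/def2-SVP, 7.8 eV. And the charges on the partners? I find a net charge of -0.01 e on partner A at the transition state and a net charge of 0.01 e on partner B at the transition state.

Now the energy. Energies are given in free energy (low modes after Grimme, 1 atm) at ωB97M-V/def2-TZVP//B3LYP-D3(BJ)/def2-SVP in the gas phase, unless something else is named, and a barrier is counted from the complex of the two partners. The calculation gives a 20.0 kcal/mol barrier in free energy (low modes after Grimme, 1 atm) above the complex of the two partners at ωB97M-V/def2-TZVP//B3LYP-D3(BJ)/def2-SVP in the gas phase. What does it cost to bend each partner into shape? The electronic distortion energy of partner A at B3LYP-D3(BJ)/def2-SVP in the gas phase, 21.1 kcal/mol, is larger than that of partner B, 2.7 kcal/mol. The bent partners then meet, with an electronic interaction energy of -15.8 kcal/mol between the two distorted partners at the transition state at B3LYP-D3(BJ)/def2-SVP in the gas phase. Where does the step end? I land at a reaction energy in free energy (low modes after Grimme, 1 atm) between the minima at the two ends of the path at ωB97M-V/def2-TZVP//B3LYP-D3(BJ)/def2-SVP in the gas phase that comes to -46.9 kcal/mol.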